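Both paths start from one molecule with a four-membered ring, `C[C:5]1=[N:2][C@H:7](C)[CH2:8]1`. Going round the ring, C5 is bonded to N2, N2 to C7, C7 to C8 and C8 back to C5. C5 carries a methyl group and its double bond to N2, C7 is the stereocentre and carries the second methyl group, and C8 is a methylene group. Both paths open this ring, and both change the same four bonds. C8-C7 breaks. In the same step C8-C5 rises to a double bond, N2-C7 rises to a double bond and C5-N2 drops to a single bond. The result is an open chain with a methylene end: C8 is doubly bonded to C5, and N2 links C5 to C7. Written with its labels, the E-imine path is `C[C:5]1=[N:2][C@H:7](C)[CH2:8]1>>C[C:5](/[N:2]=[CH:7]/C)=[CH2:8]`.

The fork lies in the configuration of the N2-C7 double bond. The E-imine path ends in `[CH2:8]=[C:5](C)/[N:2]=[CH:7]/C`, and the Z-imine path ends in `[CH2:8]=[C:5](C)/[N:2]=[CH:7]\C`. The two products are isomers of each other and of the ring. Several questions are open. How long is C8-C7 at each transition state? How high is each barrier? Does the reaction energy differ between the two imines?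

Following the E-imine path to its saddle point, the optimised structure has a C8-C7 distance of 2.12 Å at the E-imine transition state. The Z-imine path passes through a saddle point of its own, and the structure there has a C8-C7 distance of 2.17 Å at the Z-imine transition state. How far has each structure come on its way from the ring to the open chain? For the extent of bond change, by bond order is meant the Wiberg bond order in the IAO basis, at B3LYP-D3(BJ)/def2-SVP. In the calculation, the transition state is central in both paths.

Next come the heights of the two saddle points. What follows is electronic energy at ωB97M-V/def2-TZVP on geometries from B3LYP-D3(BJ)/def2-SVP in the gas phase wherever nothing else is named, with each barrier counted from the reactant at its lowest located minimum. Taken side by side, from the E-imine path to the Z-imine path the barrier in electronic energy above the reactant at its lowest located minimum at ωB97M-V/def2-TZVP//B3LYP-D3(BJ)/def2-SVP in the gas phase goes up by 6.8 kcal/mol, from 36.0 kcal/mol to 42.8 kcal/mol. The E-imine path is favoured over the Z-imine path, of the paths computed.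

Where do the two transition states differ in structure? For the distance between the two carbons of the opening ring bond, C8-C7 at the E-imine transition state, 2.12 Å, is shorter than that bond at the Z-imine transition state, 2.17 Å. What of the two open chains at the ends of the paths? The reaction energy in electronic energy between the separate, relaxed molecules of the two sides at ωB97M-V/def2-TZVP//B3LYP-D3(BJ)/def2-SVP in the gas phase on the Z-imine path, 0.4 kcal/mol, is higher than that on the E-imine path, -2.0 kcal/mol. The two saddle points can also be compared with the energies of the method that supplied their geometries, and there the barrier in electronic energy above the reactant at its lowest located minimum at B3LYP-D3(BJ)/def2-SVP in the gas phase on the Z-imine path, 39.3 kcal/mol, is higher than that on the E-imine path, 33.3 kcal/mol.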